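`COC[N:1]=[N+:9]=[N-:6].COCC[C:4]#[CH:2]>>COCC[c:4]1[n:6][n:9][n:1](COC)[cH:2]1`

`COC[N:1]=[N+:9]=[N-:6].c1coc(C[C:4]#[CH:2])n1>>COC[n:1]1[n:9][n:6][c:4](Cc2ncco2)[cH:2]1`

Read from left to right, both reactions drawn here are of one class: each is a 1,3-dipolar cycloaddition of an azide to an alkyne.

One group is swapped between the two alkynes: the methoxymethyl member has a methoxymethyl group where the oxazol-2-yl member has an oxazol-2-yl ring. Everything else in the drawings is shared. Both alkynes are terminal, with C2 carrying the hydrogen and C4 carrying the side chain. In each, C4 is bonded to a methylene, and that methylene holds the changed group. The group therefore stands one atom away from C4 and takes no new bond itself. In the methoxymethyl member the side chain ends in a methyl ether. In the oxazol-2-yl member the methylene is bonded to the carbon between the oxygen and the nitrogen of a five-membered oxazole ring. The azide partner is methoxymethyl azide in both, with its nitrogen chain running N1, N9, N6 and a methoxymethyl group of its own on N1. Two bonds form in each reaction, N1-C2 and N6-C4, and no bond breaks. Each product is a five-membered triazole ring with three adjacent nitrogens. The azide's group stays on N1, the side chain stays on C4, and C2 keeps its hydrogen.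

Both kinds of energy are computed on one set of geometries, optimised at B3LYP-D3(BJ)/def2-SVP, with the harmonic frequencies from there; either member's barrier starts from the separated molecules; the numbers compared are barriers at B3LYP-D3(BJ)/def2-SVP in the gas phase; at 1.0 kcal/mol or less a gap counts as too close to call; 298.15 K and 1 atm, ideal gas, are the conditions of the free energies; the free energy, unlike the electronic energy, counts that two separate molecules give up free motion to reach one saddle point.

In electronic energy, the methoxymethyl member has a barrier of 15.0 kcal/mol and the oxazol-2-yl member one of 13.2 kcal/mol; the gap is 1.8 kcal/mol, and the lower barrier is the oxazol-2-yl member's.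

In free energy the barrier is 27.5 kcal/mol for the methoxymethyl member and 25.7 kcal/mol for the oxazol-2-yl member; the oxazol-2-yl member's is the lower by 1.8 kcal/mol.

The methoxymethyl member's barrier moves by +12.5 kcal/mol from electronic energy to free energy, the oxazol-2-yl member's by +12.5 kcal/mol; the gap, the oxazol-2-yl member's barrier less the methoxymethyl member's, stays at -1.8 kcal/mol: unchanged to the tenth.

Among 420 counted pairs that 327 reactions of the class form, a barrier's move has a median size of 12.5 kcal/mol, a gap's move one of 0.5 kcal/mol, and eight of ten gaps move by no more than 1.0 kcal/mol; counted over the 226 pairs whose gap is called in electronic energy: the same order in free energy in 165, the other order in 3, too close to call in 58; this pair is among those counted.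

As for a further pair of this class, take the gap in electronic energy as the estimate of the gap in free energy, usually to within 1.0 kcal/mol; a barrier by itself moves by 12.5 kcal/mol in the median, at least twice as far as a gap (0.5 kcal/mol); none of these numbers says how accurate the harmonic treatment is.

This pair's own move of the gap, 0.0 kcal/mol, lies within the 1.0 kcal/mol that covers eight cases of ten; the order of the two holds, with the oxazol-2-yl member the lower in electronic energy as in free energy.

How often such an estimate holds was counted on some computed cases of the class; for further cases it may hold less often.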